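What could the forecaster see, and what not? It saw the reaction `[H]/N=[C:6](C)/[N:7]=[N:9]\[N:5](C)C>>[H]/N=[C:6](\C)[N:5](C)C.[N:7]#[N:9]`, the list of changing bonds, and the method; it saw no energy, no length and no bond order. The drawn structures say this much. In `[H]/N=[C:6](C)/[N:7]=[N:9]\[N:5](C)C` the carbon C6 carries a methyl group, an imine nitrogen with its hydrogen, and N7. N7 is doubly bonded to N9, and N9 carries N5 with its two methyl groups. On the product side N5 is attached to C6 in `[H]/N=[C:6](\C)[N:5](C)C`, and N7 and N9 have left as `[N:7]#[N:9]`. N5-C6 forms, C6-N7 breaks, N5-N9 breaks, and the four reacting atoms make a ring of four atoms at the transition state.

The forecaster reasoned that the release of dinitrogen would supply a large driving force. It reasoned that the fragment left behind would be well stabilised. From both it expected a transition state reached before the bond changes had gone a long way, with N5-N9 only somewhat stretched and N5-C6 still long. The forecaster thought that the tight ring would cost something real but not prohibitive, and it guessed the barrier on that footing.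

What has to be known before anything else? The geometry of the saddle point. How long was the nitrogen-nitrogen bond to begin with? The optimised structures have N5-N9 at 1.32 Å at the reactant end of the path, and then N5-N9 at 1.83 Å at the transition state. On that bond, the forecast of 1.65 Å for N5-N9 was 0.18 Å too short. Next comes the new bond, which the calculation places with N5-C6 at 1.96 Å, on its way to N5-C6 at 1.38 Å at the product end of the path. The blind forecast of 2.10 Å for N5-C6 at the transition state was 0.14 Å too long, which counts as a hit. The third bond of the ring goes from C6-N7 at 1.40 Å at the reactant end of the path to C6-N7 at 1.76 Å at the transition state.

Lengths alone do not tell how much of each change is done; a bond-order measure is needed. Here by bond order is meant the Wiberg bond order in the IAO basis, by charge the IAO charge, at B3LYP-D3(BJ)/def2-SVP. By that measure N5-N9 has made 55% of its change in bond order at the transition state, and C6-N7 has made 51% of its change in bond order. For the new bond, N5-C6 has made 41% of its change in bond order. The departing pair shows an N9-N7 bond order of 2.32. Over the ring, on average the three forming and breaking bonds stand at 49% of their change in bond order. Where on the path does that put the saddle point? As to its position, the blind forecast that the transition state would be early does not hold: the transition state is central.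

How much energy does the step release, and how high is the climb? A convention must be fixed for that: the level is M06-2X/def2-TZVP//B3LYP-D3(BJ)/def2-SVP in the gas phase and the energies are given in electronic energy, unless something else is named; a barrier is counted from the minimum at the reactant end of the path. The driving force appears as a reaction energy in electronic energy between the minima at the two ends of the path at M06-2X/def2-TZVP//B3LYP-D3(BJ)/def2-SVP in the gas phase that comes to -72.4 kcal/mol. The climb comes out as a 41.8 kcal/mol barrier in electronic energy above the minimum at the reactant end of the path at M06-2X/def2-TZVP//B3LYP-D3(BJ)/def2-SVP in the gas phase. Regarding this height, the blind forecast of 27.0 kcal/mol for the barrier in electronic energy above the minimum at the reactant end of the path at M06-2X/def2-TZVP//B3LYP-D3(BJ)/def2-SVP in the gas phase was 14.8 kcal/mol too low.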